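A: The forecaster could see the structures, the bonds that change, the level and the medium. It could not see a single energy, length or charge from the calculation. The step as drawn is `[H]/N=[CH:2]/[CH2:1][C:6](=[O:5])[NH:8]C>>[O:5]=[C:6]=[CH2:1].[H]/N=[CH:2]/[NH:8]C`.

B: Read it off the structures. What has to happen?

A: N8 sits on the carbonyl carbon C6, and C2 is the imine carbon at the far end of the chain. N8-C2 forms, while C1-C2 and N8-C6 break. C1-C6 rises to a double bond, and the molecule splits into two fragments. At the transition state, N8, C6, C1 and C2 make up a four-membered ring, and O5 stands outside it.

B: What did the forecaster make of that ring?

A: The forecaster reasoned that a four-center shift of this kind would be orbitally disfavored and geometrically cramped. It expected a barrier in the range of thermally forbidden four-center fragmentations.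

B: And the geometry of the saddle point?

A: The forecaster reasoned that the products should lie above the reactant, so the transition state should resemble the products. It expected both breaking bonds to be stretched substantially. The forecaster argued that C1-C2 should go a long way because it must be severed completely. It thought that N8-C6 should lengthen a long way too because the carbonyl double bond would profit from that. The forecaster concluded that the transition state would be late.

B: Then let us turn to the energies. What is the convention?

A: Throughout, the level is ωB97M-V/def2-TZVP//B3LYP-D3(BJ)/def2-SVP in the gas phase and the energies are given in electronic energy, unless something else is named; a barrier is counted from the minimum at the reactant end of the path. For the step as a whole, the calculation arrives at a reaction energy of 30.5 kcal/mol in electronic energy between the minima at the two ends of the path at ωB97M-V/def2-TZVP//B3LYP-D3(BJ)/def2-SVP in the gas phase.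

B: How high is the pass?

A: The climb comes out as a barrier in electronic energy above the minimum at the reactant end of the path at ωB97M-V/def2-TZVP//B3LYP-D3(BJ)/def2-SVP in the gas phase that comes to 73.8 kcal/mol. The blind forecast of 62.0 kcal/mol for the barrier in electronic energy above the minimum at the reactant end of the path at ωB97M-V/def2-TZVP//B3LYP-D3(BJ)/def2-SVP in the gas phase came out 11.8 kcal/mol too low.

B: Now the carbon-carbon bond that has to go.

A: The optimised structures have C1-C2 measuring 1.50 Å at the reactant end of the path and C1-C2 measuring 1.84 Å at the transition state. The forecast of 2.05 Å for C1-C2 came out 0.21 Å too long.

B: And the amide bond?

A: Here the computed geometries give N8-C6 measuring 1.35 Å at the reactant end of the path and N8-C6 measuring 1.54 Å at the transition state. The forecast of 1.95 Å for N8-C6 came out 0.41 Å too long.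

B: What about the new bond?

A: It appears with N8-C2 measuring 1.62 Å, and the path ends with N8-C2 measuring 1.36 Å at the product end of the path.

B: Where does the charge sit on the ring atoms?

A: A word on the definitions: charges are IAO charges and bond orders are Wiberg bond orders in the IAO basis, at B3LYP-D3(BJ)/def2-SVP. The nitrogen has -0.33 e on N8 at the reactant end of the path and -0.18 e on N8 at the transition state. The methylene end has -0.32 e on C1 at the reactant end of the path and -0.43 e on C1 at the transition state. The imine carbon has 0.07 e on C2 at the reactant end of the path and 0.14 e on C2 at the transition state. The carbonyl carbon has 0.42 e on C6 at the reactant end of the path and 0.43 e on C6 at the transition state.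

B: How far has each bond come in terms of bond order?

A: The saddle point carries a bond order of 0.71 for N8-C2, a bond order of 0.62 for C1-C2 and a bond order of 0.80 for N8-C6. The two bonds around the carbonyl carbon stand at a bond order of 1.12 for C1-C6 and a bond order of 1.87 for C6-O5. Measured against the two ends of the path, N8-C2 has made 58% of its change in bond order. Likewise, C1-C2 has made 40% of its change in bond order. N8-C6 has made 37% of its change in bond order.

B: How do those compare?

A: At the transition state, C1-C2 is less advanced than N8-C2. C1-C2 and N8-C6 are about equally far along at the transition state. The three forming and breaking bonds have made 45% of their change in bond order on average at the transition state.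

B: And the path itself?

A: Along the path the bonds change in one stage. On the character of the saddle point, the blind forecast that the transition state would be late does not hold: the transition state is central.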